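`C[CH:8]=[C:5]=O.Clc1ccccc1[CH:4]=[O:9]>>C[C@@H:8]1[C:5](=O)[O:9][C@H:4]1c1ccccc1Cl`

`O=[C:5]=[CH:8]F.Clc1ccccc1[CH:4]=[O:9]>>O=[C:5]1[C@@H:8](F)[C@H:4](c2ccccc2Cl)[O:9]1`

The two reactions shown share their class: either one, taken from left to right as drawn, is a [2+2] cycloaddition of a ketene with a carbonyl compound to a beta-lactone.

In the methyl member and the fluoro member alike, the left-hand side holds the same aldehyde: a benzene ring bearing the carbonyl carbon C4, double-bonded to O9, with chlorine on the neighbouring ring carbon. Its partner on that side is a ketene, in which C5 is double-bonded to its own oxygen and to C8, and C8 carries one hydrogen and one other group. The right-hand side of each reaction is a single molecule containing a four-membered ring. That ring runs through C4, C8, C5 and O9 and closes back on C4. Two bonds are new on the right-hand side: C8-C4 and C5-O9 form. C8-C5 drops to a single bond, and C4-O9 drops to a single bond. What is gone is one of the two bonds in each of these pairs; no atom pair is parted. The one group that is changed is the substituent on C8: a methyl group in the methyl member, a fluoro group in the fluoro member. On the left-hand side this group sits directly on C8, an atom whose bonds change. On the right-hand side it sits on the same atom, now a ring member bonded to C4 and C5.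

Both reaction energies are defined alike: the difference between the separate, relaxed molecules of the two sides, with the left-hand side subtracted; only the level changes; the reaction energies stay electronic and in the gas phase; reactants and products keep the structures optimised at B3LYP-D3(BJ)/def2-SVP, at whichever level their energy is computed; a difference of 1.0 kcal/mol or less is too close to call; above that, the lower reaction energy is the more negative or less positive one.

At B3LYP-D3(BJ)/def2-SVP the reaction energy of the methyl member is -32.9 kcal/mol and that of the fluoro member -41.8 kcal/mol: the fluoro member is lower in reaction energy by 8.9 kcal/mol.

Taken at ωB97M-V/def2-TZVP, the reaction energy is -34.6 kcal/mol in the methyl member's case and -44.1 kcal/mol in the fluoro member's; the fluoro member's reaction energy is the lower of the two, by 9.5 kcal/mol.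

On paper, the fluoro member's reaction forwards and the methyl member's backwards add up to an exchange, whose energy is the fluoro member's reaction energy less the methyl member's.

The step from B3LYP-D3(BJ)/def2-SVP to ωB97M-V/def2-TZVP changes the reaction energy of the methyl member by -1.7 kcal/mol and that of the fluoro member by -2.3 kcal/mol; that takes the difference from -8.9 kcal/mol to -9.5 kcal/mol: a change of 0.6 kcal/mol.

The count for this class covers 461 pairs built from 357 reactions: the median sizes are 0.8 kcal/mol for the shift of a reaction energy and 0.4 kcal/mol for the change of a difference; in eight pairs out of ten the change stays at 0.9 kcal/mol or less; for the 393 pairs that can be ranked at B3LYP-D3(BJ)/def2-SVP, the ranking at ωB97M-V/def2-TZVP is the same in 382, reversed in none and too close to call in 11; this pair is part of that count.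

If a further pair from the class is to be judged, estimate the difference at ωB97M-V/def2-TZVP by the one at B3LYP-D3(BJ)/def2-SVP; eight times out of ten the two lie within 0.9 kcal/mol; the ranking is kept in 382 of 393 ranked pairs; for a single reaction energy the median shift is 0.8 kcal/mol, two times the difference's 0.4 kcal/mol or more; the accuracy of either level is not what these counts test.

For this pair the rule is off by 0.6 kcal/mol, a miss within the 0.9 kcal/mol that covers eight pairs in ten; the ranking is the same both times: the fluoro member lies lower at B3LYP-D3(BJ)/def2-SVP and at ωB97M-V/def2-TZVP.

How often such an estimate holds was counted on some computed cases of the class; for further cases it may hold less often.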